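`C/[N:3]=[N+:7](/C)[O-:5].[CH2:8]=[CH2:4]`

Both reactions start from ethene, `[CH2:8]=[CH2:4]`, and in both its carbons C8 and C4 add across the same three-atom chain of the partner: N3, N7 and O5, with a methyl group on N7, a formal positive charge on N7 and a formal negative charge on O5. Two bonds form, N3-C8 and O5-C4, while N3-N7 and C8-C4 each drop to a single bond. The product is a saturated ring of five atoms, N3, N7, O5, C4 and C8, with the formal charges gone. The one change is the group on N3: methyl in `C/[N:3]=[N+:7](/C)[O-:5]`, trifluoromethyl in `C/[N+:7]([O-:5])=[N:3]/C(F)(F)F`. That group sits directly on an atom that gains a bond, and the other atom that gains one, O5, lies at the opposite end of the chain.

What does the exchange do to the barrier? Does it reach only the bond at N3, or also the one at O5? Where does the step end?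

Energies are given in electronic energy at ωB97M-V/def2-TZVP//B3LYP-D3(BJ)/def2-SVP in the gas phase, unless something else is named, and a barrier is counted from the separated molecules. In the calculation, from the methyl member to the trifluoromethyl member the barrier in electronic energy above the separated molecules at ωB97M-V/def2-TZVP//B3LYP-D3(BJ)/def2-SVP in the gas phase goes down by 5.4 kcal/mol, from 27.3 kcal/mol to 21.9 kcal/mol.

Now the two transition states, in each of which the reacting atoms form a ring of five atoms. Charges are IAO charges and bond orders are Wiberg bond orders in the IAO basis, at B3LYP-D3(BJ)/def2-SVP. The new group stands on N3. The next bond to ask about is N3-C8. How long is it in each member? In the optimised structures, N3-C8 at the transition state of the trifluoromethyl member, 2.10 Å, is longer than that bond at the transition state of the methyl member, 2.04 Å. The other new bond closes at O5. And what of that end of the chain, and of the two carbons of ethene? The two members are about the same in the O5-C4 distance, the charge on C8 and the charge on C4, all at the transition state. The charges on the two end atoms of the chain remain to be compared. The charge on N3 at the transition state of the trifluoromethyl member, -0.27 e, is more negative than that at the transition state of the methyl member, -0.21 e. On the oxygen side, the charge on O5 at the transition state of the methyl member, -0.39 e, is more negative than that at the transition state of the trifluoromethyl member, -0.35 e.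

How evenly do the two new bonds change within each member? At the transition state of the methyl member, N3-C8 and O5-C4 are about equally far along, and at the transition state of the trifluoromethyl member, O5-C4 and N3-C8 are about equally far along. As for the place of the saddle point on the path, the transition state is central in both members. For the end of the step, the reaction energy in electronic energy between the separate, relaxed molecules of the two sides at ωB97M-V/def2-TZVP//B3LYP-D3(BJ)/def2-SVP in the gas phase for the methyl member, -16.8 kcal/mol, is higher than that for the trifluoromethyl member, -26.2 kcal/mol.

Does the N3-C8 distance at the transition state go along with the barrier in this pair?

In this pair the lower barrier in electronic energy above the separated molecules at ωB97M-V/def2-TZVP//B3LYP-D3(BJ)/def2-SVP in the gas phase goes with the longer N3-C8 distance at the transition state.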